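How far along its path does the saddle point of this step lie, and does that go with the rest of its class?

Start with what the drawing itself offers, the groups on and beside the reacting atoms: `C1CC1[N+:2](=[CH2:4])[O-:5].CC(=O)[C:8]#[CH:6]>>CC(=O)[C:8]1=[CH:6][CH2:4][N:2](C2CC2)[O:5]1`. In the molecule on the left, N2 bears a cyclopropyl group, and that nitrogen also holds a double bond to C4 and a single bond to O5. C4 is a methylene end: it carries two hydrogens and is bonded to nothing else besides N2. O5 is bonded to N2 alone and carries the formal negative charge, while N2 carries the formal positive one. In the molecule on the right, the triple bond runs between C6 and C8. C6 is the terminal carbon, with one hydrogen on it. C8 carries an acetyl group, a carbonyl carbon that bears a methyl group, and that carbonyl stands directly on the alkyne carbon. Among the reacting atoms, N2 and C8 are the two that bear a carbon group, the cyclopropyl group on one and the acetyl group on the other, while C4 and C6 carry hydrogens.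

As drawn, from left to right, this step is a 1,3-dipolar cycloaddition of a nitrone to an alkyne.

Now follow the atoms across the arrow. Two bonds form: C4-C6 joins the methylene end to the terminal carbon of the alkyne, and O5-C8 joins the oxygen to the carbon that bears the acetyl group. C4-N2 drops to a single bond, and C6-C8 drops to a double bond. No bond breaks as drawn. The formal charges on N2 and O5 are gone in the product, and these two atoms stay bonded to each other. The product is a neutral ring of five atoms, read round as O5, C8, C6, C4, N2. Its double bond lies between C6 and C8, so the acetyl group now sits on a ring carbon of that double bond, the same carbon that holds O5. C6 keeps its one hydrogen, C4 keeps its two and now stands between N2 and C6, and N2 keeps its cyclopropyl group. At the saddle point, the reacting atoms form a ring of five atoms.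

Counted from the complex of the two partners, the energies are electronic, at B3LYP-D3(BJ)/def2-SVP in the gas phase; how far a bond has come is measured by the share made of its change in Wiberg bond order from end to end of the path. 9.9 kcal/mol is the barrier, -41.3 kcal/mol the reaction energy. The saddle point in numbers: C4-C6 2.02 Å (bond order 0.43) and O5-C8 2.41 Å (bond order 0.19). 29%: so far, on the mean, the two forming bonds have come at the saddle point; over 223 steps of the class, computed alike, the median is 31%, and the middle eight tenths run from 28% to 33%: this step lies at the lower edge of that span, within a point of its end. Halved at the median of their reaction energies, -43.3 kcal/mol, these steps show a median of 29% at the saddle points of the more downhill half and of 32% in the other half: in this class the bonds have come less far at the saddle points of the more downhill steps; this step is of the less downhill half. Its class beside two others computed alike, in the order of their median reaction energies; each gives that median and the median of how far the bonds have come at the saddle points: this step's class, 223 steps: -43.3 kcal/mol, 31%; a transfer of two hydrogens from an amine borane to an imine, 36 steps: -19.1 kcal/mol, 38%; a 1,3-dipolar cycloaddition of nitrous oxide to an alkene, 71 steps: +0.9 kcal/mol, 42%. In this step's class the bonds have come within 3 points of the class's median in eight of ten or more of the steps: so much to allow for on a next step of the class; less far the more downhill that next step is. At the more reliable ωB97M-V/def2-TZVP the median reaction energy for the 1,3-dipolar cycloaddition of nitrous oxide to an alkene would be about -5 kcal/mol in place of +0.9 kcal/mol, so over half of the steps counted for it are downhill, not uphill.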